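The forecaster could see the two drawn structures, `C[C@@H](O)CC#N` going to `[C-]#[N+]C[C@@H](C)O`, and it was told which bonds change. It could not see a single energy, length or bond order from the calculation. What follows is what can be read off the drawing, then its reasoning, then what the calculation gives, then the verdicts.

The drawing itself is quickly read. In `C[C@@H](O)[CH2:3][C:4]#[N:5]` the methylene carbon C3 carries the cyano group through C4, and N5 is the free end of the triple bond. In the product C3 is attached to N5, with C4 as the free end carrying a formal negative charge and N5 a formal positive one. So C3-C4 breaks and C3-N5 forms, and the three reacting atoms make a ring of three atoms at the transition state. The carbon bearing the hydroxyl and methyl groups is the neighbour of C3 and keeps all its bonds.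

The forecaster pictured the migrating carbon sliding across the triple bond and bridging both of its ends in a triangle. It reasoned that a primary alkyl carbon would cope poorly with developing positive charge. The forecaster thought the hydroxyl-bearing centre would take almost no direct part. It therefore expected the price of the step to be that of breaking a strong carbon-carbon bond while the new carbon-nitrogen bond would be only partly made. Both changing bonds should then be stretched at the saddle point. The forecaster argued that the product, with its formal charges, should lie above the nitrile in energy, and that the transition state should therefore lean toward the product side. On the same reasoning it expected the forming bond to be somewhat the shorter of the two.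

Now the geometry. The starting nitrile has C3-C4 measuring 1.46 Å at the reactant end of the path, and the isonitrile has C3-N5 measuring 1.42 Å at the product end of the path. Between them, the path runs in one stage, and the saddle point shows C3-N5 at 1.84 Å and C3-C4 at 1.81 Å at the transition state.

How far has the bonding changed there? A word on terms: by bond order is meant the Wiberg bond order in the IAO basis, by charge the IAO charge, at B3LYP-D3(BJ)/def2-SVP. The calculation gives a bond order of 0.46 for C3-N5 at the transition state and a bond order of 0.52 for C3-C4. Counted as progress, on average the two forming and breaking bonds stand at 48% of their change in bond order, and the calculation also gives a synchronicity of 0.92 at the transition state. The charges tell where the electrons sit on the way. The nitrile starts with -0.29 e on C3 at the reactant end of the path and 0.12 e on C4. The triangle carries -0.14 e on C3 at the transition state and -0.08 e on C4.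

That leaves the question of what the shift costs. A convention comes before the energies: unless something else is named, an energy here is an electronic energy at M06-2X/def2-TZVP on geometries from B3LYP-D3(BJ)/def2-SVP in the gas phase, and a barrier is counted from the minimum at the reactant end of the path. The calculation gives a 59.3 kcal/mol barrier in electronic energy above the minimum at the reactant end of the path at M06-2X/def2-TZVP//B3LYP-D3(BJ)/def2-SVP in the gas phase. For the two ends of the path it gives a reaction energy of 20.3 kcal/mol in electronic energy between the minima at the two ends of the path at M06-2X/def2-TZVP//B3LYP-D3(BJ)/def2-SVP in the gas phase. Changing the functional can be tried too: the same saddle point gives a barrier in electronic energy above the minimum at the reactant end of the path in the gas phase of 63.8 kcal/mol at B3LYP-D3(BJ)/def2-SVP, 58.5 kcal/mol at ωB97M-V/def2-TZVP and 59.3 kcal/mol at M06-2X/def2-TZVP.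

The verdicts go guess by guess. On the climb, the blind forecast of 60.0 kcal/mol for the barrier in electronic energy above the minimum at the reactant end of the path at M06-2X/def2-TZVP//B3LYP-D3(BJ)/def2-SVP in the gas phase came out 0.7 kcal/mol too high, which counts as a hit. On the new bond, the blind forecast of 1.85 Å for C3-N5 at the transition state came out 0.01 Å too long, which counts as a hit. On the old bond, the forecast of 1.95 Å for C3-C4 came out 0.14 Å too long, which counts as a hit. On where the saddle point sits along the path, the blind forecast that the transition state would be late does not hold: the saddle point is central.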